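Which groups sit on the reacting atoms? The step as drawn is `C[C:4]#[N+:5][O-:3].C[C@@H](Br)[CH:7]=[O:1]>>C[C@@H](Br)[C@H:7]1[O:3][N:5]=[C:4](C)[O:1]1`. As drawn, from left to right, this step is a 1,3-dipolar cycloaddition of a nitrile oxide to a carbonyl group.

On the left stands the nitrile oxide `C[C:4]#[N+:5][O-:3]`: C4 carries a methyl group and is triple-bonded to N5, which has the formal plus charge, and N5 bears O3, which has the formal minus charge. Beside it stands the aldehyde `C[C@@H](Br)[CH:7]=[O:1]`: C7 carries one hydrogen, is double-bonded to O1, and its neighbouring carbon, a stereocentre, bears bromine, a methyl group and a hydrogen.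

What stands on the right? The product `C[C:4]1=[N:5][O:3][C@H:7]([C@@H](C)Br)[O:1]1` is a neutral five-membered ring of C7, O3, N5, C4 and O1, and C7 is a new stereocentre in it, with the bromoethyl group as its side chain.

Which bonds are gone, and which are new? No bond is gone outright: C4-N5 drops to a double bond and O1-C7 drops to a single bond. The new bonds are C4-O1 and O3-C7.

The two levels differ in how the energy is computed, not in the structures: the geometries are those of B3LYP-D3(BJ)/def2-SVP; reaction energies are differences between the separate, relaxed molecules of the two sides; the comparison is of electronic energies in the gas phase. This step's reaction energy is -34.7 kcal/mol at B3LYP-D3(BJ)/def2-SVP and -42.6 kcal/mol at ωB97M-V/def2-TZVP: the reaction energy shifts by -7.9 kcal/mol. Among the 73 steps counted for this class, the shift has its median at -7.9 kcal/mol; -9.0 kcal/mol to -6.8 kcal/mol holds eight of ten; among those counted, this step lies inside that span. Given a further step of the class, the class's rule gives that step's reaction energy at ωB97M-V/def2-TZVP as the one at B3LYP-D3(BJ)/def2-SVP less 7.9 kcal/mol, with a margin of 1.1 kcal/mol, as far as that span reaches from the median; it is the shift's spread that the margin measures: how near either level comes to the true value is another matter. On this step -34.7 kcal/mol less 7.9 kcal/mol gives -42.6 kcal/mol, which is the value computed at ωB97M-V/def2-TZVP to the tenth.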